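`C/[N:5]=[C:1](\c1ccc(C2CC2)cc1)[N:3]=[N+:4]=[N-:8]`

A: C1 carries a phenyl ring with a cyclopropyl group in the para position, N5 carries a methyl group, and N3 starts an azide chain on C1. The step as drawn is `C/[N:5]=[C:1](\c1ccc(C2CC2)cc1)[N:3]=[N+:4]=[N-:8]>>C[n:5]1[c:1](-c2ccc(C3CC3)cc2)[n:3][n:4][n:8]1`.

B: What joins those atoms in the reactant?

A: N5 and C1 share a double bond, and C1-N3 is a single bond. The chain runs on through N4, with its formal plus charge, to N8, with its formal minus charge.

B: The open sequence is N5, C1, N3, N4, N8, with N5 and N8 as its two ends. Which bond is new on the product side?

A: N5-N8 forms. That is the one new bond, and no bond breaks in this step.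

B: What ring does that give?

A: The product has a ring of five atoms, C1, N3, N4, N8 and N5, four nitrogens and one carbon. It is a tetrazole with the methyl group on N5 and the aryl group on C1.

B: And the neighbours of C1?

A: C1 keeps the same three on both sides: N5, N3 and the phenyl ring. N3 likewise stays bonded to C1 and N4.

B: What happens to the formal charges?

A: The product as drawn has none; the plus on N4 and the minus on N8 are gone.

B: Do the substituents take part in any of this?

A: The methyl group, the phenyl ring and the cyclopropyl group are drawn the same on both sides, and every bond that changes lies within the sequence from N5 to N8.

B: How high is the barrier to that closure?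

A: Each number in a solvent rests on single points at the gas-phase geometries, in electronic energy at B3LYP-D3(BJ)/def2-SVP, and is set against the gas phase; the barrier is counted from the minimum at the reactant end of the path; up to 0.5 kcal/mol counts as about the same. For this ring closure the calculation gives a barrier of 12.9 kcal/mol in the gas phase.

B: In acetonitrile the conductor-like model lowers the barrier by 0.6 kcal/mol and SMD lowers it by 1.3 kcal/mol.

A: In toluene the conductor-like model lowers the barrier by 0.3 kcal/mol and SMD lowers it by 0.9 kcal/mol: the first counts as about the same as in the gas phase.

B: Acetonitrile and toluene leave the barrier about where the other does, 0.3 kcal/mol apart, both in the conductor-like model.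

A: Now the atoms of the chain.

B: The charges are IAO charges.

A: The labelled atoms are C1, N3, N4, N5 and N8 as drawn: N5-N8 forms, and C1-N3, N5-C1, N3-N4 and N4-N8 change in bond order.

B: At the transition state the labelled atoms bear 0.25 e less charge, signs aside, than at the reactant end of the path. Take 100 steps computed alike whose labelled atoms bear over 0.10 e less charge, signs aside, at the transition state: acetonitrile in the conductor-like model lowers the barrier in 31 of them, leaves it about the same in 35 and raises it in 34; this step is among the 31 with the lower barrier; in SMD acetonitrile lowers this step's barrier.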